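Look at the drawing with me: `Clc1ccc([C:1](=[O:5])[CH2:9][B:8]2OCCCO2)cc1>>Clc1ccc([C:1]([O:5][B:8]2OCCCO2)=[CH2:9])cc1`. What sits on the reacting atoms? The boron B8 sits on the methylene carbon C9, and C9 is joined to the carbonyl carbon C1, which also carries O5 and the aryl ring. You can read the bonds to watch straight off the drawing: B8-O5 forms and B8-C9 breaks. C1-O5 drops to a single bond, and C9-C1 rises to a double bond. So boron moves from C9 to O5.

Now take the partner in the pair, `[O:5]=[C:1]([CH2:9][B:8]1OCCCO1)c1cc(F)cc(F)c1`. What differs? The group on C1 is 4-chlorophenyl in one member and 3,5-difluorophenyl in the other. Where does that change sit? C1 is next to O5 and C9, and each of those atoms gains or loses a bond as drawn. The chlorine stands para to C1, and the two fluorines stand meta to it, out on the aryl ring.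

What would you expect from these structures alone? The forecaster reasoned that forming the new bond to boron would need a basic carbonyl oxygen, and that an electron-poor aryl group would make O5 a poorer donor. It reasoned that the same aryl group would stabilise the negative charge left behind when boron departs from C9. The forecaster expected these two demands to cancel largely. It reasoned that the aryl fragment would stay close to neutral through the shift. The forecaster judged both patterns to be inductive withdrawers of moderate strength, with the difluoro pattern somewhat the stronger. It concluded that the two barriers would be about the same, and that the 3,5-difluorophenyl member would sit slightly above the other.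

What follows is electronic energy at ωB97M-V/def2-TZVP on geometries from B3LYP-D3(BJ)/def2-SVP in the gas phase, with each barrier counted from the reactant at its lowest located minimum, wherever nothing else is named. The blind forecast that the two barriers would come out about the same does not hold: the barrier in electronic energy above the reactant at its lowest located minimum at ωB97M-V/def2-TZVP//B3LYP-D3(BJ)/def2-SVP in the gas phase for the 3,5-difluorophenyl member, 27.3 kcal/mol, is higher than that for the 4-chlorophenyl member, 25.8 kcal/mol. On the size of the gap, the blind forecast of 0.5 kcal/mol for the gap between the two barriers in electronic energy above the reactant at its lowest located minimum at ωB97M-V/def2-TZVP//B3LYP-D3(BJ)/def2-SVP in the gas phase came out 1.0 kcal/mol too small.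

So what does the change on C1 do to the barrier? The barrier in electronic energy above the reactant at its lowest located minimum at ωB97M-V/def2-TZVP//B3LYP-D3(BJ)/def2-SVP in the gas phase of the 3,5-difluorophenyl member lies 1.5 kcal/mol above that of the 4-chlorophenyl member.

Now go to the transition state of each member and take the two bonds in turn. The bond orders are of Wiberg's kind, in the IAO basis, at B3LYP-D3(BJ)/def2-SVP. Which of the two bonds has come the greater distance in each member? B8-O5 is further along than B8-C9 at the transition state of the 4-chlorophenyl member, and at the transition state of the 3,5-difluorophenyl member, B8-O5 is further along than B8-C9. And how do the two members compare in lengths and in progress? The two members are about the same in the B8-O5 distance, the B8-C9 distance, the share of its change in bond order that B8-O5 has made and the share of its change in bond order that B8-C9 has made, all at the transition state. Where on the path does the saddle point lie? The transition state is central in both members.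

Where does the step end? The reaction energy in electronic energy between the reactant and the product, each at its lowest located minimum at ωB97M-V/def2-TZVP//B3LYP-D3(BJ)/def2-SVP in the gas phase for the 4-chlorophenyl member, -9.1 kcal/mol, and that for the 3,5-difluorophenyl member, -9.6 kcal/mol, are about the same.

Finally, take the two barriers as the geometry's own level gives them: the barrier in electronic energy above the reactant at its lowest located minimum at B3LYP-D3(BJ)/def2-SVP in the gas phase for the 4-chlorophenyl member, 27.2 kcal/mol, is lower than that for the 3,5-difluorophenyl member, 28.7 kcal/mol.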